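The question is how `Fc1cc(F)cc([CH:1]2[CH:8]=[CH:3][CH2:7][CH:11]=[CH:10]2)c1` gives up H1 and H7 to become `Fc1cc(F)cc(-c2ccccc2)c1` and `[H][H]`, how high the barrier stands and what the saddle point looks like.

The forecaster reasoned that the two hydrogens on opposite saturated carbons would leave as a pair and bond to each other while the ring turned into an arene. It thought that one cyclic transition state would carry the whole change and that neither radicals nor ions would need to form. The forecaster argued that the cost would lie in the two bonds to hydrogen, because they would have to stretch far before the new bond and the new ring paid anything back. It guessed a figure for that climb from the structures alone. It expected a strong drive toward the products, and it judged that the saddle point should still be central because the reorganisation of bonds would stand at its midpoint there. The forecaster pictured H1-H7 at the saddle close to its length in a free molecule and still extended. It expected C7-H7 to be stretched clearly past its normal length.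

The structures fix the frame of the answer. The unfluorinated ring of the reactant has six atoms. C1 and C7 stand opposite each other in it. C1 carries H1 and the difluorophenyl group; C7 carries H7 and one further hydrogen. The two double bonds of that ring are C8-C3 and C11-C10. H1-H7 forms while H1-C1 and C7-H7 break.

As drawn, from left to right, this step is a loss of dihydrogen from a cyclohexa-1,4-diene to an arene.

The energies come next. Barriers are counted from the minimum at the reactant end of the path; unless something else is named they are given in free energy (low modes after Grimme, 1 M), in the gas phase, at ωB97M-V/def2-TZVP//B3LYP-D3(BJ)/def2-SVP. For the overall step the calculation finds a -10.9 kcal/mol reaction energy in free energy (low modes after Grimme, 1 M) between the minima at the two ends of the path at ωB97M-V/def2-TZVP//B3LYP-D3(BJ)/def2-SVP in the gas phase. How high is the climb between the two ends? On the geometries optimised at B3LYP-D3(BJ)/def2-SVP, the saddle point's and those of the minima on both sides, the barrier in free energy (low modes after Grimme, 1 M) above the minimum at the reactant end of the path in the gas phase comes to 40.9 kcal/mol at B3LYP-D3(BJ)/def2-SVP, 45.3 kcal/mol at B3LYP/6-31G(d), 44.8 kcal/mol at M06-2X/def2-TZVP, 40.3 kcal/mol at PBE0-D3(BJ)/def2-TZVP and 44.4 kcal/mol at ωB97M-V/def2-TZVP. The blind forecast of 44.0 kcal/mol for the barrier in free energy (low modes after Grimme, 1 M) above the minimum at the reactant end of the path at ωB97M-V/def2-TZVP//B3LYP-D3(BJ)/def2-SVP in the gas phase came out 0.4 kcal/mol too low, which counts as a hit.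

The geometry starts from the reactant, where the optimised structure has an H1-C1 distance of 1.11 Å at the reactant end of the path and a C7-H7 distance of 1.11 Å. At the saddle point the calculation has an H1-C1 distance of 1.50 Å at the transition state, and on the opposite carbon a C7-H7 distance of 1.46 Å. The forecast of 1.47 Å for C7-H7 came out 0.01 Å too long, which counts as a hit. H1-C1 at the transition state, 1.50 Å, is longer than C7-H7, 1.46 Å. The new bond is the remaining distance to look at. The path ends with an H1-H7 distance of 0.76 Å at the product end of the path, and the saddle point has an H1-H7 distance of 1.05 Å at the transition state. The forecast of 1.03 Å for H1-H7 came out 0.02 Å too short, which counts as a hit.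

From distances the answer turns to the electrons. The charges are IAO charges and the bond orders are of Wiberg's kind, in the IAO basis, at B3LYP-D3(BJ)/def2-SVP. On the two departing hydrogens the reactant end has a charge of 0.13 e on H1 at the reactant end of the path and a charge of 0.14 e on H7, and the saddle point has a charge of 0.03 e on H1 at the transition state and a charge of 0.04 e on H7. On the two carbons that carry them, the reactant end has a charge of -0.11 e on C1 at the reactant end of the path and a charge of -0.25 e on C7, and the saddle point has a charge of -0.02 e on C1 at the transition state and a charge of -0.16 e on C7.

The bonds that form or break stand at the saddle point with H1-H7 with a bond order of 0.41, H1-C1 with a bond order of 0.46 and C7-H7 with a bond order of 0.48. The bond order of H1-C1 at the transition state, 0.46, and that of C7-H7, 0.48, are about the same. The ring answers in kind. Around C1 the calculation has C1-C8 with a bond order of 1.15 at the transition state and C1-C10 with a bond order of 1.16. Around C7 the ring shows C3-C7 with a bond order of 1.17 and C7-C11 with a bond order of 1.17. The other two bonds of the ring carry C8-C3 with a bond order of 1.72 and C11-C10 with a bond order of 1.72.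

What remains is the shape of the route and the place of the saddle point on it. The path has a single stage. Along the path H1-C1 and C7-H7 change together. H1-C1 and C7-H7 are about equally far along at the transition state. The step runs with a synchronicity of 0.94 at the transition state. H1-C1 has covered 50% of the way to its product bond order at the transition state. C7-H7 has covered 48% of the way to its product bond order. H1-H7 has covered 40% of the way to its product bond order. The three forming and breaking bonds have made 46% of their change in bond order on average. The blind forecast that the transition state would be central holds: this is a central transition state.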